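`C[C@@H:1]([OH:9])[C@H:7](N)[CH:6]=O`

What has to be made and broken among C6-O9, C7-C6, C1-O9 and C1-C7 in `C[C@@H:1]([OH:9])[C@H:7](N)[CH:6]=O>>C/[CH:1]=[CH:7]\N.O=[CH:6][OH:9]`? A carbon-oxygen bond forms, a carbon-carbon bond breaks, a carbon-oxygen bond breaks and a carbon-carbon single bond becomes a double bond: this step and the other members of its class, steps that start from one molecule, taken from two public data sets and computed anew, share this pattern of bonds. The class takes in which changing bonds share an atom and leaves out all else in a structure; in size the members go up to 10 non-hydrogen atoms.

What does the reactant carry at these atoms? It is an open chain of four carbons with a methyl group at one end and an aldehyde group at the other. C6 is the aldehyde carbon, with its carbonyl oxygen and one hydrogen. C7 bears the amino group and one hydrogen. C1 bears the methyl group, one hydrogen and O9, the oxygen of a hydroxyl group. C1 and C7 are both drawn as stereocentres.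

Which atoms change partners? C7-C6 breaks, and C6 leaves the chain. C1-O9 breaks, and C6-O9 forms, with O9 carrying its hydrogen across to C6.

What comes out? One molecule becomes two. C1-C7 rises to a double bond in an enamine, where C1 now bears the methyl group and C7 the amino group, the two on the same side of that double bond. The other product is formic acid, with C6 now bearing a hydroxyl group.

What shape do the reacting atoms take at the saddle point? There C1, C7, C6 and O9 form a ring of four atoms.

Geometries from B3LYP-D3(BJ)/def2-SVP; on them electronic energies in the gas phase, barriers from the minimum at the reactant end of the path. 57.8 kcal/mol at B3LYP-D3(BJ)/def2-SVP, 60.1 kcal/mol at ωB97M-V/def2-TZVP: this step's barrier moves by +2.3 kcal/mol between the two. Of its class 343 steps are computed alike: for them that move has a median of +3.6 kcal/mol, and eight of ten lie between +0.9 kcal/mol and +6.6 kcal/mol: this step lies inside that span. For a next step of this class computed alike, add the class's median to its barrier at B3LYP-D3(BJ)/def2-SVP and allow 3.0 kcal/mol either way for the barrier at ωB97M-V/def2-TZVP: eight of ten or more of the counted steps lay inside. This step's own two misses: 2.3 kcal/mol with nothing added, 1.3 kcal/mol with the median added (61.4 kcal/mol against 60.1 kcal/mol); the second is within the allowance. This step belongs to the 343 steps counted.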